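`CC(C)C[C:8](C)(C)[C:1](=O)[N-:6][Br:3]`

The reacting atoms form a chain, in the order C8, C1, N6, Br3. C8 carries two methyl groups and an isobutyl group and holds no hydrogen. C1 is a carbonyl carbon, bonded to C8, to its oxygen and to N6. N6 bears the formal negative charge and is bonded to C1 and to the bromine atom Br3. The step as drawn is `CC(C)C[C:8](C)(C)[C:1](=O)[N-:6][Br:3]>>CC(C)C[C:8](C)(C)[N:6]=[C:1]=O.[Br-:3]`. The step drawn here, read from left to right, is a Hofmann rearrangement of an N-haloamide anion to an isocyanate and a halide ion.

Setting the two sides against each other gives the changes of connectivity. One bond forms, C8-N6, and two bonds break, C8-C1 and N6-Br3, while C1-N6 rises to a double bond. C8 therefore exchanges C1 for N6 as its neighbour, and its two methyl groups and its isobutyl group stay in place. The oxygen stays on C1. Br3 leaves as the bromide ion `[Br-]`, which carries the negative charge on the product side, and the other product, `CC(C)C[C:8](C)(C)[N:6]=[C:1]=O`, is neutral. In that product N6 has two neighbours, C8 and C1, and C1 has two, N6 and the oxygen. What the drawing leaves open is where the transition state lies on the path, how high it stands, and in what sequence these bonds change.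

What follows is electronic energy at B3LYP-D3(BJ)/ma-def2-SVP (with p functions on hydrogen) in a conductor-like polarizable continuum model of water, with each barrier counted from the minimum at the reactant end of the path, wherever nothing else is named; the geometries were optimised in that medium too. Charges are IAO charges and bond orders are Wiberg bond orders in the IAO basis. Along the computed path, the atoms to look at are C8, N6 and Br3: once 24% of the stretch of the path in which the bonds change lies behind, the electronic energy at B3LYP-D3(BJ)/ma-def2-SVP (with p functions on hydrogen) in a conductor-like polarizable continuum model of water has come to 11.1 kcal/mol above the minimum at the reactant end of the path; C8-N6 measures 2.31 Å (bond order 0.11), C8-C1 measures 1.70 Å (0.70), N6-Br3 measures 2.40 Å (0.58).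

Where does the transition state lie? The transition state lies at 34% of the stretch of the path in which the bonds change. How high does it stand? The calculation gives a barrier that comes to 13.0 kcal/mol above the minimum at the reactant end of the path, in electronic energy at B3LYP-D3(BJ)/ma-def2-SVP (with p functions on hydrogen) in a conductor-like polarizable continuum model of water, and a barrier that comes to 18.2 kcal/mol above the minimum at the reactant end of the path, in electronic energy at ωB97M-V/def2-TZVP//B3LYP-D3(BJ)/ma-def2-SVP (with p functions on hydrogen) in a conductor-like polarizable continuum model of water. How far have the bond changes come at the transition state? Judged by how far the bond changes have come at the transition state, 42% on average (under 40% early, over 60% late), the transition state is central; the per cent of the stretch says where it lies on the way, which is another measure.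

Do the bonds change together or one after the other? Along the path N6-Br3 changes before C8-N6, and along the path C8-C1 changes before C8-N6. Along the path the bonds change in one stage. At which place in the stretch does each bond reach the middle of its change? N6-Br3 reaches half of its change at 30% of the stretch of the path in which the bonds change; C8-C1 reaches half of its change at 38% of that stretch; C8-N6 reaches half of its change at 63% of that stretch.

The computed path then brings C8 and N6 to a further point: once 97% of the stretch of the path in which the bonds change lies behind, the electronic energy at B3LYP-D3(BJ)/ma-def2-SVP (with p functions on hydrogen) in a conductor-like polarizable continuum model of water has come to 30.4 kcal/mol below the minimum at the reactant end of the path; C8-N6 measures 1.54 Å (bond order 0.83), C8-C1 measures 2.21 Å (0.05), N6-Br3 measures 3.22 Å (0.01). From the point at 97% of that stretch the energy has 17.6 kcal/mol yet to fall to the minimum at the product end of the path. The calculation gives a -48.0 kcal/mol reaction energy between the minima at the two ends of the path, in electronic energy at B3LYP-D3(BJ)/ma-def2-SVP (with p functions on hydrogen) in a conductor-like polarizable continuum model of water.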